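Start with what sits on and next to the reacting atoms in `C[N+:7](C)([O-:8])[CH2:5]/[CH:2]=[CH:4]/c1cccc(F)c1>>C[N:7](C)[O:8][C@@H:4](c1cccc(F)c1)[CH:2]=[CH2:5]`. N7 carries a formal positive charge and holds two methyl groups, the negatively charged oxygen O8 and the methylene carbon C5. C5 is joined to C2, and C2 is tied by a trans double bond to C4. C4 bears one hydrogen and a phenyl ring with a fluorine meta to the point of attachment. The step drawn here, read from left to right, is a [2,3]-Meisenheimer rearrangement of an allylic amine oxide. The starting material is a neutral molecule overall, with its two opposite charges on neighbouring atoms, and the oxygen and the far alkene carbon C4 are the pair that become bonded. The new C4-O8 bond forms, and C5-N7 breaks. Along the chain, C4-C2 drops to a single bond and C2-C5 rises to a double bond. The product has an uncharged nitrogen and a terminal vinyl group, and C4 is now a stereocentre bearing O8, the aryl ring, C2 and its hydrogen. Gas phase, electronic energies, barriers from the reactant at its lowest located minimum; the geometries come from B3LYP-D3(BJ)/def2-SVP. The barrier of this step: 9.2 kcal/mol at B3LYP-D3(BJ)/def2-SVP; 11.6 kcal/mol at B3LYP-D3(BJ)/def2-TZVP; the move, +2.4 kcal/mol. Eight of ten of the 33 steps of its class computed alike show a move between +1.1 kcal/mol and +3.2 kcal/mol, with a median of +2.4 kcal/mol: this step lies inside that span. The barrier at B3LYP-D3(BJ)/def2-TZVP of a next step computed alike is estimated by its barrier at B3LYP-D3(BJ)/def2-SVP with the class's median added, give or take 1.3 kcal/mol: in the class itself that held for eight of ten or more of the steps. If nothing is added, this step's barrier at B3LYP-D3(BJ)/def2-SVP is 2.4 kcal/mol off the one at B3LYP-D3(BJ)/def2-TZVP; the class's median added gives a sum of 11.6 kcal/mol, 0.0 kcal/mol away: within the allowance. This step belongs to the 33 steps counted. With the geometries unchanged, a better level, ωB97M-V/def2-TZVP, gives this step a barrier of 20.4 kcal/mol.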